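A: Start with the drawing, `C[B:4](C)[C@H:5]1[CH:9]=[CH:6][CH:8]=[C:2]1C1CC1>>C[B:4](C)[C@@H:9]1[CH:5]=[C:2](C2CC2)[CH:8]=[CH:6]1`. B4 carries two methyl groups and sits on C5 of a five-membered ring. C5 is joined to C2 and C9, and C2 bears the cyclopropyl group.

B: What changes across the arrow?

A: B4-C5 breaks and B4-C9 forms. In the ring, C5-C2 and C6-C8 rise to double bonds, while C9-C6 and C8-C2 drop to single bonds. The product, `C[B:4](C)[C@H:9]1[CH:6]=[CH:8][C:2](C2CC2)=[CH:5]1`, has B4 on C9, and the cyclopropyl group stays on C2.

B: And the other member?

A: It is `C[B:4](C)[C@@H:5]1[CH:9]=[CH:6][CH:8]=[C:2]1C(F)F`, the same ring and the same dimethylboryl group, with a difluoromethyl group on C2. The one change sits next to C5, the atom that loses B4.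

B: From the structures alone, what would one expect of that change?

A: The forecaster pictured boron bridging C5 and C9 over a delocalised ring. The forecaster reasoned that the ring would carry extra negative character there. The forecaster argued that the difluoromethyl group should stabilise that density by induction, whereas the cyclopropyl group would do the opposite as a mild donor. The migration was also expected to relieve a polar contact between boron and the difluoromethyl group in the reactant. The forecaster judged that C2 would be close to a nodal position, and that the influence would be muted. The forecaster concluded that the difluoromethyl member would have the lower barrier by a muted margin.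

B: What comes out for the two barriers?

A: Barriers are counted from the reactant at its lowest located minimum; unless something else is named they are given in electronic energy, in the gas phase, at ωB97M-V/def2-TZVP//B3LYP-D3(BJ)/def2-SVP. The blind forecast that the difluoromethyl member would have the lower barrier does not hold: the barrier in electronic energy above the reactant at its lowest located minimum at ωB97M-V/def2-TZVP//B3LYP-D3(BJ)/def2-SVP in the gas phase for the cyclopropyl member, 3.0 kcal/mol, is lower than that for the difluoromethyl member, 5.8 kcal/mol.

B: How wide is the gap?

A: The blind forecast of 1.5 kcal/mol for the gap by which the difluoromethyl member would lie below the other, both barriers taken in electronic energy above the reactant at its lowest located minimum at ωB97M-V/def2-TZVP//B3LYP-D3(BJ)/def2-SVP in the gas phase, came out 4.3 kcal/mol too large.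

B: Say that difference from one member to the other.

A: The barrier in electronic energy above the reactant at its lowest located minimum at ωB97M-V/def2-TZVP//B3LYP-D3(BJ)/def2-SVP in the gas phase of the difluoromethyl member lies 2.8 kcal/mol above that of the cyclopropyl member.

B: And at the level of the geometries?

A: There, the barrier in electronic energy above the reactant at its lowest located minimum at B3LYP-D3(BJ)/def2-SVP in the gas phase for the difluoromethyl member, 7.1 kcal/mol, is higher than that for the cyclopropyl member, 3.6 kcal/mol.

B: Where does each step end?

A: On the product side, the reaction energy in electronic energy between the separate, relaxed molecules of the two sides at ωB97M-V/def2-TZVP//B3LYP-D3(BJ)/def2-SVP in the gas phase for the difluoromethyl member, 2.1 kcal/mol, is higher than that for the cyclopropyl member, 0.7 kcal/mol.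

B: Now the transition states. Where does each stand on its path?

A: Bond orders are Wiberg bond orders in the IAO basis and charges are IAO charges, at B3LYP-D3(BJ)/def2-SVP. In the calculation, the transition state is central in both members. Beside that, the two members are about the same in the mean share of their change in bond order that the two forming and breaking bonds have made, the charge on C9 and the synchronicity, all at the transition state.

B: Take C5 now, the neighbour of C2. What charge does it carry?

A: The charge on C5 at the transition state of the cyclopropyl member, -0.21 e, is more negative than that at the transition state of the difluoromethyl member, -0.18 e.

B: And B4, the atom that moves between C5 and C9?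

A: On boron, the charge on B4 at the transition state of the cyclopropyl member, 0.26 e, is more negative than that at the transition state of the difluoromethyl member, 0.30 e.

B: Does the charge on B4 go along with the barrier in this pair?

A: In this pair the lower barrier in electronic energy above the reactant at its lowest located minimum at ωB97M-V/def2-TZVP//B3LYP-D3(BJ)/def2-SVP in the gas phase goes with the less positive charge on B4 at the transition state.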